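`[BH3-:9][NH3+:4].CC(C)(c1ccco1)[CH:7]=[O:5]>>[BH2:9][NH2:4].CC(C)(c1ccco1)[CH2:7][OH:5]`

`[BH3-:9][NH3+:4].CC(C)(Br)[CH:7]=[O:5]>>[BH2:9][NH2:4].CC(C)(Br)[CH2:7][OH:5]`

The two reactions shown share their class: either one, taken from left to right as drawn, is a transfer of two hydrogens from an amine borane to a carbonyl group.

The 2-furyl member and the bromo member share the amine borane on the left-hand side and the boron-nitrogen molecule on the right-hand side. On the left-hand side, the amine borane has three hydrogens on B9 and three on N4, with a formal negative charge on B9 and a formal positive charge on N4. Its partner is an aldehyde: C7 carries one hydrogen and is double-bonded to O5. On the right-hand side, B9 and N4 each carry two hydrogens and no formal charge, and the partner is a primary alcohol. In both members, the right-hand side has two bonds that the left-hand side lacks: H9-C7 and H4-O5. B9-H9 and H4-N4 are gone, and C7-O5 drops to a single bond. The group that is changed stands on the carbon bonded to C7, which also bears two methyl groups. In the 2-furyl member it is a furan ring, bonded through the ring carbon next to the ring oxygen; in the bromo member it is a bromine atom. This carbon is next to C7 and has no bond on it that forms or breaks, and the group holds this position on both sides of each reaction.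

Reaction energies are ranked with their signs, the more negative being the lower, and not ranked at 1.0 kcal/mol or less apart; what is compared throughout is the electronic reaction energy in the gas phase; the same structures, those optimised at B3LYP-D3(BJ)/def2-SVP, are used at both levels; one definition serves both members: right-hand side less left-hand side, taken between the separate, relaxed molecules of the two sides.

At B3LYP/def2-SVP the reaction energy of the 2-furyl member is -23.2 kcal/mol and that of the bromo member -24.8 kcal/mol; the difference comes to 1.6 kcal/mol, and the lower value belongs to the bromo member.

Taken at B3LYP-D3(BJ)/def2-SVP, the reaction energy is -23.9 kcal/mol in the 2-furyl member's case and -25.3 kcal/mol in the bromo member's; the bromo member's reaction energy is the lower of the two, by 1.4 kcal/mol.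

The difference, the bromo member's reaction energy less the 2-furyl member's, is itself a reaction energy: that of a formal exchange, the bromo member's reaction run forwards and the 2-furyl member's run backwards.

The 2-furyl member's reaction energy shifts by -0.7 kcal/mol between B3LYP/def2-SVP and B3LYP-D3(BJ)/def2-SVP; the bromo member's shifts by -0.5 kcal/mol; with its sign, the difference is -1.6 kcal/mol before and -1.4 kcal/mol after the change, 0.2 kcal/mol apart.

In this class, where 275 pairs of 255 reactions are counted, this change of level shifts a reaction energy by 0.5 kcal/mol and the difference within a pair by 0.3 kcal/mol, median sizes; in eight pairs out of ten the difference changes by at most 0.6 kcal/mol; ranking is possible at B3LYP/def2-SVP for 204 pairs: at B3LYP-D3(BJ)/def2-SVP the ranking comes out the same in 189, opposite in none, too close to call in 15; the pairs counted for the class include this pair.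

Given a further pair from this class, estimate the difference at B3LYP-D3(BJ)/def2-SVP by the one at B3LYP/def2-SVP; eight times out of ten the two lie within 0.6 kcal/mol; in 189 of the 204 ranked pairs the lower member stays the same; a difference changes by 0.3 kcal/mol in the median, a reaction energy on its own shifts by 0.5 kcal/mol: more, though not twice as much; the 0.6 kcal/mol reflects how the differences scatter, not how accurate either level is.

Held against that rule, this pair's difference changes by 0.2 kcal/mol, within the rule's 0.6 kcal/mol; the ranking is the same both times: the bromo member lies lower at B3LYP/def2-SVP and at B3LYP-D3(BJ)/def2-SVP.

How often such an estimate holds was counted on some computed cases of the class; for further cases it may hold less often.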